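Groups first, read off `C[C@:3]1(C2CC2)[CH:8]=[CH:2][CH2:6][S:1]1(=O)=O>>C/[C:3](C1CC1)=[CH:8]/[CH:2]=[CH2:6].O=[S:1]=O`: on the left, S1 carries two oxo oxygens and is bonded to both C3 and C6, C3 bears a methyl group and a cyclopropyl group, and C6 is a methylene. As drawn, from left to right, this step is a cheletropic loss of sulfur dioxide from a 3-sulfolene to a diene. The sulfolene on the left is a five-membered ring of one sulfur and four carbons, with a single ring double bond. That double bond is C8-C2, and C8 and C2 carry one hydrogen each. C3 is a stereocentre as drawn. On the right there are two separate molecules. One is the open-chain diene, whose four-carbon backbone runs C3, C8, C2, C6 and ends in the methylene. The other is sulfur dioxide, S1 with its two oxygens and no bond to carbon. Two bonds break, C3-S1 and C6-S1, and no pair of atoms that was unbonded on the left is bonded on the right. What is new sits in the backbone: C3-C8 rises to a double bond, C2-C6 rises to a double bond, and C8-C2 drops to a single bond. C3 is a stereocentre no more; its double bond is drawn with the methyl group trans to C2. Only the level of the energy changes: the geometries are those of B3LYP-D3(BJ)/def2-SVP; the comparison is of electronic energies in the gas phase; a reaction energy is the difference between the separate, relaxed molecules of the two sides. The reaction energy of this step is 10.3 kcal/mol at B3LYP-D3(BJ)/def2-SVP, 12.3 kcal/mol at B3LYP-D3(BJ)/def2-TZVP: the reaction energy shifts by +2.0 kcal/mol. Over 493 counted steps of this class, the median shift is +4.1 kcal/mol, with eight of ten between +2.3 kcal/mol and +5.6 kcal/mol; this step, one of those counted, lies under that span. With a further step of this class in hand, add 4.1 kcal/mol to the value at B3LYP-D3(BJ)/def2-SVP, and the result estimates its reaction energy at B3LYP-D3(BJ)/def2-TZVP, usually to within 1.8 kcal/mol, that span's farthest reach from its median; that margin is on the change of level alone. This step by the rule: 10.3 kcal/mol plus 4.1 kcal/mol comes to 14.4 kcal/mol, where B3LYP-D3(BJ)/def2-TZVP gives 12.3 kcal/mol; the difference, 2.1 kcal/mol, is outside the margin.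

How often such an estimate holds was counted on some computed cases of the class; for further cases it may hold less often.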